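Look at what sits on the reacting atoms in `[CH:1]#[N+:7][S-:3].CN(C)C(=O)[CH:2]=[C:5](C)C>>CN(C)C(=O)[C@@H:2]1[S:3][N:7]=[CH:1][C:5]1(C)C`. C5 carries two methyl groups, and C2 carries one hydrogen and the dimethylamide group. C1 carries one hydrogen and is triply bonded to N7. S3 sits on N7, with a formal negative charge on S3 and a formal positive charge on N7. Which bonds must change? C1-C5 and S3-C2 form, C5-C2 drops to a single bond, and C1-N7 drops to a double bond. The product has a five-membered ring.

As drawn, from left to right, this step is a 1,3-dipolar cycloaddition of a nitrile sulfide to an alkene.

How high should the climb be? The forecaster reasoned that the dipole was intrinsically very reactive. It reasoned that the dimethylamide group was a weak acceptor. The forecaster expected the C1-C5 bond to be the costly one. The two methyl groups on C5 should raise the barrier further. And how much energy should the step release? The forecaster judged the dipole to be a high-energy species. It expected the new sigma bonds and the ring's carbon-nitrogen double bond to release energy, and it expected the lost amide conjugation to offset part of that.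

Now for the calculation: what follows is electronic energy at ωB97M-V/def2-TZVP on geometries from B3LYP-D3(BJ)/def2-SVP in the gas phase wherever nothing else is named, with each barrier counted from the separated molecules. On that footing the saddle point stands at a 10.2 kcal/mol barrier in electronic energy above the separated molecules at ωB97M-V/def2-TZVP//B3LYP-D3(BJ)/def2-SVP in the gas phase. The blind forecast of 14.0 kcal/mol for the barrier in electronic energy above the separated molecules at ωB97M-V/def2-TZVP//B3LYP-D3(BJ)/def2-SVP in the gas phase was 3.8 kcal/mol too high.

What happens when you change the kind of energy? Add zero-point energy and you have an 11.6 kcal/mol barrier in electronic energy with zero-point energy above the separated molecules at ωB97M-V/def2-TZVP//B3LYP-D3(BJ)/def2-SVP in the gas phase. Enthalpy gives a 10.7 kcal/mol barrier in enthalpy above the separated molecules at ωB97M-V/def2-TZVP//B3LYP-D3(BJ)/def2-SVP in the gas phase. Free energy brings you to a 23.2 kcal/mol barrier in free energy (harmonic, 1 atm) above the separated molecules at ωB97M-V/def2-TZVP//B3LYP-D3(BJ)/def2-SVP in the gas phase. The treatment of low modes after Grimme gives each vibration an entropy between that of a harmonic oscillator and that of a free rotor, closer to the rotor the softer the vibration, while zero-point energy and enthalpy stay harmonic. With that treatment you get a 23.6 kcal/mol barrier in free energy (low modes after Grimme, 1 atm) above the separated molecules at ωB97M-V/def2-TZVP//B3LYP-D3(BJ)/def2-SVP in the gas phase. Now change the standard state, and the harmonic treatment gives a 21.3 kcal/mol barrier in free energy (harmonic, 1 M) above the separated molecules at ωB97M-V/def2-TZVP//B3LYP-D3(BJ)/def2-SVP in the gas phase. The Grimme treatment then gives a 21.7 kcal/mol barrier in free energy (low modes after Grimme, 1 M) above the separated molecules at ωB97M-V/def2-TZVP//B3LYP-D3(BJ)/def2-SVP in the gas phase.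

What do other levels say on the same geometries? Keeping the structures of the saddle point and of the minima on both sides as B3LYP-D3(BJ)/def2-SVP gave them, the barrier in electronic energy above the separated molecules in the gas phase is 4.6 kcal/mol at B3LYP-D3(BJ)/def2-SVP, 6.5 kcal/mol at PBE0-D3(BJ)/def2-TZVP, 12.1 kcal/mol at ωB97X-D/def2-TZVP and 10.2 kcal/mol at ωB97M-V/def2-TZVP. Take the shifts one functional at a time. Set against B3LYP-D3(BJ)/def2-SVP, PBE0-D3(BJ)/def2-TZVP//B3LYP-D3(BJ)/def2-SVP raises the barrier, counted from the separated molecules, by 1.9 kcal/mol, both in electronic energy in the gas phase. Set against B3LYP-D3(BJ)/def2-SVP, ωB97X-D/def2-TZVP//B3LYP-D3(BJ)/def2-SVP raises the barrier, counted from the separated molecules, by 7.5 kcal/mol, both in electronic energy in the gas phase.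

And if you surround the molecules with a continuum? Here, going from the gas phase to a conductor-like polarizable continuum model of acetonitrile at B3LYP-D3(BJ)/def2-SVP, in electronic energy, raises the barrier, counted from the separated molecules, by 2.9 kcal/mol, and going from the gas phase to the SMD (solvation model based on density) continuum model of acetonitrile at B3LYP-D3(BJ)/def2-SVP, in electronic energy, raises the barrier, counted from the separated molecules, by 3.1 kcal/mol. For the other medium, going from the gas phase to a conductor-like polarizable continuum model of toluene at B3LYP-D3(BJ)/def2-SVP, in electronic energy, raises the barrier, counted from the separated molecules, by 1.5 kcal/mol, and going from the gas phase to the SMD (solvation model based on density) continuum model of toluene at B3LYP-D3(BJ)/def2-SVP, in electronic energy, raises the barrier, counted from the separated molecules, by 2.4 kcal/mol.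

Where does the step lead? The path closes with a reaction energy in electronic energy between the minima at the two ends of the path at ωB97M-V/def2-TZVP//B3LYP-D3(BJ)/def2-SVP in the gas phase that comes to -40.0 kcal/mol. The geometry's own level gives a reaction energy in electronic energy between the minima at the two ends of the path at B3LYP-D3(BJ)/def2-SVP in the gas phase that comes to -29.6 kcal/mol. The calculation also has a reaction energy in electronic energy between the separate, relaxed molecules of the two sides at ωB97M-V/def2-TZVP//B3LYP-D3(BJ)/def2-SVP in the gas phase that comes to -49.3 kcal/mol. As for the overall energy of the step, the blind forecast of -45.0 kcal/mol for the reaction energy in electronic energy between the separate, relaxed molecules of the two sides at ωB97M-V/def2-TZVP//B3LYP-D3(BJ)/def2-SVP in the gas phase was 4.3 kcal/mol too high.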